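How high is the barrier when an aniline nitrogen attacks a gold-held alkyne? Here is the step: `[Au+:4]<-1(<-[C:5](#[C:7]1c1cccc(C2C[C@H](N[N:2]=2)c2ccncc2)c1[NH2:6])C)<-[C:1]1N(CCN1c1c(C)cc(cc1C)C)c1c(cc(C)cc1C)C>>[Au:4]([C:7]1c2c([NH2+:6][C:5]=1C)c(C1C[C@@H](c3ccncc3)N[N:2]=1)ccc2)<-[C:1]1N(CCN1c1c(C)cc(C)cc1C)c1c(C)cc(cc1C)C`. What happens here is the attack of an ortho heteroatom on an aryl alkyne bound to gold. The ligands of Au4 at the start include a dimesityl imidazolidinylidene carbene. The alkyne C5-C7 is the other ligand on the metal, held side-on. C7 sits on the aryl ring and C5 carries a methyl group. The amine N6 sits on the neighbouring ring carbon, and the next carbon along bears a pyrazoline ring, which itself carries a pyridine ring. In the drawing C5-N6 forms while Au4-C5 breaks. Energies and geometries were computed with a neural network potential named OrbMol v2. The end drawing has an indole frame with Au4 on C7, and H6 stays on N6. Just this step of the cycle was computed. Keep your eye on N2, the imine nitrogen of the pyrazoline, as you read on.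

The forecaster saw the drawing, the kind of step, the method and a note on the starting form, but no number. The forecaster took the saturated carbene for a strong donor with bulky mesityl flanks, one that left the cationic metal electrophilic enough to hold the alkyne side-on and also steadied the vinyl product, with gold firmly on C7. Gold had to slip from C5 toward C7, it reasoned, and that slip polarised C5, the methyl-bearing carbon, and invited attack by N6. It judged that the endo closure made the amine lone pair reach across a tight angle, that the alkyne had to bend at a cost in strain, and that the aniline nitrogen was a modest nucleophile, its lone pair partly shared with the ring. With the gas phase offering no outside base, it settled on a moderate barrier. The forecaster noted that the product kept both hydrogens on N6 as a charged centre, which limited the driving force. Yet a new sigma bond replaced a pi bond, and N2 could accept a strong hydrogen bond from the acidic H6, and it called the step moderately exoergic. From that it expected a saddle point central to slightly early, with C5-N6 well along and Au4-C5 stretched well past its side-on value.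

OrbMol v2 approximates ωB97M-V/def2-TZVPD; a small network taught at this level on like steps corrected the electronic energies. The electronic energies hold no zero-point energy. The system carries a single positive charge overall, and the counterion was left out. Barriers count from the starting minimum, as gas-phase electronic energy. The path crosses a saddle point 14.9 kcal/mol above the start. The path was followed from a single initial conformer. The guess for the barrier, 12.0 kcal/mol, proved 2.9 kcal/mol too low. The second minimum sits 10.5 kcal/mol below the first. On end minus start the forecaster said -9.0 kcal/mol, which is 1.5 kcal/mol too high.

Here is how the atoms stood along the path, each forecast read against its distance. C5-N6 is 2.26 Å in the transition structure and 1.51 Å in the second minimum. The forecast of 2.02 Å for C5-N6 at the transition state turned out 0.24 Å too short. Au4-C5 reads 2.66 Å in the transition state, against 2.24 Å in the first minimum and 3.07 Å in the second minimum. On Au4-C5 at the saddle point the forecaster gave 2.75 Å, which is 0.09 Å too long. The metal's path over the alkyne comes next. At the transition state Au4-C7 stands at 2.08 Å; it is 2.23 Å in the first minimum and 2.04 Å in the second minimum. At the transition state the angle Au4-C7-C5 comes to 103°; it is 74° in the first minimum and 129° in the second minimum. C7-C5 moves from 1.23 Å in the first minimum to 1.26 Å in the transition structure and to 1.34 Å in the second minimum. The angle C1-Au4-C7 is 178° at the saddle and 175° in the second minimum. The last reading concerns the pyrazoline. The distance H6···N2 is 2.0 Å at the saddle point, against 1.9 Å in the first minimum and 2.5 Å in the second minimum. By this distance, the hydrogen bond in the product proved weaker than the strong one the forecaster expected.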